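`C[C:6]1(C)[C:8](=O)[O:5][C@@H:9]1c1ccccc1F`

Two methyl groups sit on C6 and an ortho-fluorophenyl ring sits on C9 in the reaction `C[C:6]1(C)[C:8](=O)[O:5][C@@H:9]1c1ccccc1F>>C[C:6](C)=[CH:9]c1ccccc1F.O=[C:8]=[O:5]`. The fluorine stands on the aromatic carbon adjacent to the one bonded to C9. C9 also bears one hydrogen and is a stereocentre as drawn, while C6 bears no hydrogen.

The step drawn here, read from left to right, is a loss of carbon dioxide from a beta-lactone ([2+2] cycloreversion to an alkene).

How is the reactant built? The reactant `C[C:6]1(C)[C:8](=O)[O:5][C@@H:9]1c1ccccc1F` holds a ring of four members, running from C6 to C8, on to O5, on to C9 and back to C6. C8 is a carbonyl carbon: it holds an exocyclic oxygen by a double bond and O5 by a single bond. O5 is the ring oxygen, singly bonded to C8 and to C9. C6 and C9 are joined by a single bond.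

Which bonds change? Two bonds break, C6-C8 and C9-O5, and they lie opposite each other in the ring. The two remaining ring bonds stay in place: C6-C9 rises to a double bond, and O5-C8 rises to a double bond. The methyl groups, the hydrogen and the aryl ring stay on their carbons, and the exocyclic oxygen stays on C8.

What comes out? The ring opens into two molecules, `C[C:6](C)=[CH:9]c1ccccc1F` and `O=[C:8]=[O:5]`. The alkene has its new double bond between C6, which bears the two methyl groups, and C9, which bears the hydrogen and the aryl ring. The stereocentre at C9 is gone. The carbon dioxide has C8 doubly bonded to both of its oxygens, O5 among them.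

On geometries from B3LYP-D3(BJ)/def2-SVP throughout: electronic energies in the gas phase, with barriers from the reactant at its lowest located minimum.

The barrier of this step: 38.5 kcal/mol at B3LYP-D3(BJ)/def2-SVP; 45.5 kcal/mol at ωB97M-V/def2-TZVP; the move, +7.0 kcal/mol. For that change the class's median is +6.4 kcal/mol over 166 steps computed alike; eight of ten lie between +4.3 kcal/mol and +8.0 kcal/mol; this step lies inside that span. What to allow for on a next step of this class computed alike: 2.1 kcal/mol around the barrier at B3LYP-D3(BJ)/def2-SVP with the class's median added, as in eight of ten or more of these steps. For this step too the sum came within the allowance: 44.9 kcal/mol, 0.6 kcal/mol from its barrier at ωB97M-V/def2-TZVP.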